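`CCC[c:9]1[n:3][n:7][n:2](C)[n:6]1`

How does exchanging the propyl group on C9 for a 4-bromophenyl group change the barrier for loss of dinitrogen from a methylated tetrazole? The propyl member starts from `CCC[c:9]1[n:3][n:7][n:2](C)[n:6]1`, and the 4-bromophenyl member starts from `C[n:2]1[n:7][n:3][c:9](-c2ccc(Br)cc2)[n:6]1`. In each five-membered ring, C9 carries the varied group and is bonded to N3 and N6. The methyl group sits on N2, which is bonded to N6 and N7. The reaction of the propyl member is drawn as `CCC[c:9]1[n:3][n:7][n:2](C)[n:6]1>>CCC[C:9]#[N+:6][N-:2]C.[N:3]#[N:7]`, and that of the 4-bromophenyl member as `C[n:2]1[n:7][n:3][c:9](-c2ccc(Br)cc2)[n:6]1>>C[N-:2][N+:6]#[C:9]c1ccc(Br)cc1.[N:7]#[N:3]`. Two bonds break, C9-N3 and N2-N7, and N3 and N7 leave as dinitrogen. The varied group therefore sits directly on an atom that loses a bond.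

The forecaster reasoned that a conjugating group on C9 would spread the charge and pi system developing at that carbon. The forecaster expected the 4-bromophenyl ring to do this and the propyl chain to offer no delocalization. It expected the aryl ring to weaken the stabilization of the tetrazole ring in the reactant as well, a premise that is probably mistaken, since conjugation with an aryl group on its carbon normally stabilizes a tetrazole. The forecaster concluded that the 4-bromophenyl member would have the lower barrier, and it guessed the size of the gap as well.

The level is ωB97M-V/def2-TZVP//B3LYP-D3(BJ)/def2-SVP in the gas phase and the energies are given in electronic energy, unless something else is named; a barrier is counted from the minimum at the reactant end of the path. The blind forecast that the 4-bromophenyl member would have the lower barrier does not hold: the barrier in electronic energy above the minimum at the reactant end of the path at ωB97M-V/def2-TZVP//B3LYP-D3(BJ)/def2-SVP in the gas phase for the 4-bromophenyl member, 52.3 kcal/mol, is higher than that for the propyl member, 50.7 kcal/mol. As for the margin, the blind forecast of 3.0 kcal/mol for the gap by which the 4-bromophenyl member would lie below the other, both barriers taken in electronic energy above the minimum at the reactant end of the path at ωB97M-V/def2-TZVP//B3LYP-D3(BJ)/def2-SVP in the gas phase, came out 4.6 kcal/mol too large. For the exchange of the group on C9, the barrier in electronic energy above the minimum at the reactant end of the path at ωB97M-V/def2-TZVP//B3LYP-D3(BJ)/def2-SVP in the gas phase of the 4-bromophenyl member lies 1.6 kcal/mol above that of the propyl member.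

Now the two transition states. The bonds to ask about are C9-N3, at the carbon that carries the varied group, and N2-N7, whose atoms are not bonded to C9. Charges are IAO charges and bond orders are Wiberg bond orders in the IAO basis, at B3LYP-D3(BJ)/def2-SVP. For these two bonds and for the atoms they join, the two members are about the same in the share of its change in bond order that C9-N3 has made, the share of its change in bond order that N2-N7 has made, the charge on C9, the charge on N2, the charge on N7 and the charge on N3, all at the transition state. On the position of the saddle point along the path, the transition state is late in both members.

The step ends with dinitrogen gone, and there the reaction energy in electronic energy between the minima at the two ends of the path at ωB97M-V/def2-TZVP//B3LYP-D3(BJ)/def2-SVP in the gas phase for the 4-bromophenyl member, 27.4 kcal/mol, is higher than that for the propyl member, 25.8 kcal/mol. One further pair of energies completes the answer. The propyl member shows a barrier of 43.9 kcal/mol in electronic energy above the minimum at the reactant end of the path at B3LYP-D3(BJ)/def2-SVP in the gas phase for the propyl member. The 4-bromophenyl member shows a barrier of 44.4 kcal/mol in electronic energy above the minimum at the reactant end of the path at B3LYP-D3(BJ)/def2-SVP in the gas phase for the 4-bromophenyl member.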